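`CC(C)(c1c(F)c(F)c(F)c(F)c1F)[CH:8]=[O+:9][BH3-:7]`

Let us read the drawing on the left, atom by atom. C8 carries one hydrogen and is joined to a carbon with no hydrogen of its own. That carbon bears two methyl groups and a six-membered benzene ring, and the five remaining ring positions all hold fluorine. On its other side C8 is doubly bonded to O9, which has a formal positive charge. O9 is joined to B7, which has a formal negative charge and three hydrogens, one of which is H7. B7 and C8 are connected through O9 alone. Here is the reaction as drawn: `CC(C)(c1c(F)c(F)c(F)c(F)c1F)[CH:8]=[O+:9][BH3-:7]>>CC(C)(c1c(F)c(F)c(F)c(F)c1F)[CH2:8][O:9][BH2:7]`. The step drawn here, read from left to right, is a hydride shift from boron to carbon in the Lewis adduct of a borane and a carbonyl compound.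

Now we set the two sides against each other. H7-C8 forms and B7-H7 breaks. C8-O9 drops to a single bond. Of the three hydrogens on B7, H7 alone moves; the other two stay on boron in both drawings. On the right C8 carries two hydrogens, O9 has single bonds to C8 and B7, and the formal charges are gone. The fluorinated ring and the two methyl groups are the same on both sides.

We need two conventions on the board. For what comes, the level is B3LYP-D3(BJ)/def2-SVP in the gas phase and the energies are given in electronic energy, unless something else is named; a barrier is counted from the minimum at the reactant end of the path. Also, by bond order is meant the Wiberg bond order in the IAO basis.

Where does the transition state lie? The transition state lies at 8% of the stretch of the path in which the bonds change. Judged by how far the bond changes have come, the transition state is early. Along the path the bonds change in one stage.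

What do H7, B7 and C8 look like at that point? At 8% of the stretch of the path in which the bonds change the electronic energy at B3LYP-D3(BJ)/def2-SVP in the gas phase is 16.2 kcal/mol above the minimum at the reactant end of the path, with H7-C8 at 2.04 Å (bond order 0.08), B7-H7 at 1.25 Å (0.85).

How high is the barrier? The calculation finds a barrier of 16.2 kcal/mol in electronic energy above the minimum at the reactant end of the path at B3LYP-D3(BJ)/def2-SVP in the gas phase. Right beside it stands a barrier of 14.2 kcal/mol in electronic energy above the minimum at the reactant end of the path at ωB97M-V/def2-TZVP//B3LYP-D3(BJ)/def2-SVP in the gas phase.

What do H7-C8 and B7-H7 look like further along the stretch? At 75% of the stretch of the path in which the bonds change the electronic energy at B3LYP-D3(BJ)/def2-SVP in the gas phase is 9.1 kcal/mol below the minimum at the reactant end of the path, with H7-C8 at 1.13 Å (bond order 0.81), B7-H7 at 1.78 Å (0.10).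

At 75% of that stretch the path is not yet at its end: the energy there lies 28.1 kcal/mol above the minimum at the product end of the path. The calculation gives a -37.2 kcal/mol reaction energy in electronic energy between the minima at the two ends of the path at B3LYP-D3(BJ)/def2-SVP in the gas phase.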